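`O=[C:3]=[CH:8]Cl.Fc1cc(F)cc([CH:5]=[O:2])c1>>O=[C:3]1[C@@H:8](Cl)[C@@H:5](c2cc(F)cc(F)c2)[O:2]1`

`O=[C:3]=[CH:8]Cl.COc1ccccc1[CH:5]=[O:2]>>COc1ccccc1[C@H:5]1[C@@H:8](Cl)[C:3](=O)[O:2]1`

The pair shown is made of two reactions of a single class: from left to right as drawn, a [2+2] cycloaddition of a ketene with a carbonyl compound to a beta-lactone each time.

The single change between the two structures is the aryl group on C5: 3,5-difluorophenyl in the 3,5-difluorophenyl member, 2-methoxyphenyl in the 2-methoxyphenyl member. On the left-hand side of each reaction stand two molecules: the ketene, whose C3 is double-bonded to C8 and to its oxygen, with chlorine and hydrogen on C8; and an aldehyde, whose carbonyl carbon C5 is double-bonded to O2. On the right-hand side stands one molecule, with a four-membered ring of C3, C8, C5 and O2. In both members, C8-C5 and C3-O2 are new bonds, present on the right-hand side and absent on the left. C8-C3 drops to a single bond, and C5-O2 drops to a single bond. The changed group sits directly on C5, an atom whose bonds change, on each side: in the aldehyde it is bound to the carbonyl carbon, in the ring to the carbon that joins O2 and C8. Within that group, the methoxy group of the 2-methoxyphenyl member stands on the ring carbon next to the one bound to C5; the two fluorine atoms of the 3,5-difluorophenyl member stand one ring position beyond that, on either side.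

Right-hand side less left-hand side, taken between the separate, relaxed molecules of the two sides: that is either member's reaction energy; the same structures, those optimised at B3LYP-D3(BJ)/def2-SVP, are used at both levels; which member has the lower, that is the more negative, reaction energy is said only for differences above 1.0 kcal/mol; neither the kind of energy nor the medium changes: each number is an electronic reaction energy in the gas phase. Taken at B3LYP-D3(BJ)/def2-SVP, the reaction energy is -33.3 kcal/mol in the 3,5-difluorophenyl member's case and -35.2 kcal/mol in the 2-methoxyphenyl member's; the 2-methoxyphenyl member's reaction energy is the lower of the two, by 1.9 kcal/mol. The 3,5-difluorophenyl member's reaction energy at ωB97M-V/def2-TZVP amounts to -34.8 kcal/mol, the 2-methoxyphenyl member's to -37.0 kcal/mol; the difference comes to 2.2 kcal/mol, and the lower value belongs to the 2-methoxyphenyl member. Run the 2-methoxyphenyl member's reaction forwards and the 3,5-difluorophenyl member's backwards, on paper: the energy of that exchange is the 2-methoxyphenyl member's reaction energy less the 3,5-difluorophenyl member's. From B3LYP-D3(BJ)/def2-SVP to ωB97M-V/def2-TZVP, -1.5 kcal/mol is the shift of the 3,5-difluorophenyl member's reaction energy and -1.8 kcal/mol that of the 2-methoxyphenyl member's; the difference between the two changes by 0.3 kcal/mol, from -1.9 kcal/mol to -2.2 kcal/mol. Within the class (461 counted pairs from 357 reactions), the median sizes are 0.8 kcal/mol for the shift of a reaction energy and 0.4 kcal/mol for the change of a difference; in eight pairs out of ten the change stays at 0.9 kcal/mol or less; a lower member can be named at B3LYP-D3(BJ)/def2-SVP in 393 pairs: at ωB97M-V/def2-TZVP the same member is lower in 382, the other in none, and the call is too close in 11; that count includes this pair. Given a further pair from this class, take the difference as it stands at B3LYP-D3(BJ)/def2-SVP and use that value at ωB97M-V/def2-TZVP: eight pairs out of ten stay within 0.9 kcal/mol; the lower member stays the lower in 382 of 393 pairs that can be ranked; single reaction energies are shifted at least twice as much, 0.8 kcal/mol against 0.4 kcal/mol in the median; agreement between the two settings is counted; the accuracy of either level is a separate matter. The rule, applied to this pair, misses by 0.3 kcal/mol, within the 0.9 kcal/mol allowed; at B3LYP-D3(BJ)/def2-SVP as at ωB97M-V/def2-TZVP, the lower reaction energy belongs to the 2-methoxyphenyl member.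

How often such an estimate holds was counted on some computed cases of the class; for further cases it may hold less often.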